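B: At the transition state of this step, which of the two new bonds is the shorter?

A: Take the structures first: `c1cccc(c1)COc1cc(C(Nc2ccc(cc2)C(NC[C:8]#[CH:6])=O)=O)ccc1OC.[N:7](C1CCCCC1)=[N+:1]=[N-:3]>>c1(ccc(cc1)NC(=O)c1ccc(c(OCc2ccccc2)c1)OC)C(NC[c:8]1[cH:6][n:3][n:1][n:7]1C1CCCCC1)=O`.

As drawn, the step is a cycloaddition of an azide to a terminal alkyne that gives the 1,5-triazole.

B: Which bonds have to form, and which atoms carry groups?

A: Two bonds form: C6-N3 and C8-N7. C6 is the alkyne carbon that carries hydrogen, and N3 is the azide nitrogen at the end away from the cyclohexyl ring. C8 is the other alkyne carbon, and it bears the methylene group on the amide nitrogen. N7 is the azide nitrogen that bears the cyclohexyl ring. N1 sits between N7 and N3 and gains no new partner. The product carries a five-membered triazole ring.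

B: So C8-N7 joins the two atoms that carry the groups, and C6-N3 joins the two that carry none?

A: As drawn, yes. The methylene group and the cyclohexyl ring both stand on the atoms of C8-N7.

B: Then what do the lengths say?

A: C8-N7 at the saddle, 2.20 Å, is longer than C6-N3, 2.01 Å. For comparison, the computation finds C6-N3 measuring 1.35 Å at the end of the path and a C8-N7 distance of 1.36 Å at the path's end.

B: Can we put bond orders beside those lengths?

A: Yes. One note on them: bond orders (Wiberg) and charges stem from GFN2-xTB.

B: How far have the two new bonds come at the transition state?

A: The optimised structure has C6-N3 with a bond order of 0.36 in the transition state and C8-N7 with a bond order of 0.26.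

B: And the bonds inside each partner, C6-C8, N7-N1 and N1-N3?

A: The computation yields C6-C8 with a bond order of 2.52, N7-N1 with a bond order of 1.46 and N1-N3 with a bond order of 2.03.

B: Between the substrate and the cyclohexyl azide, which partner gives up electrons?

A: The substrate has given up electron density at the saddle point, and the cyclohexyl azide has taken up electron density at the transition state.

B: How high does the barrier lie, and where does the step finish in energy?

A: The scale is gas-phase electronic energy, from the two partners' complex. A neural network potential named OrbMol v2 gave structures and energies. The potential stands in for ωB97M-V/def2-TZVPD. A small network trained on like steps at the potential's target DFT level corrected geometries and energies alike. The calculation finds a barrier that comes to 29.5 kcal/mol. For the step as a whole there is a reaction energy of -58.8 kcal/mol, between the minima at either end. The barrier starts from a single arrangement and conformer of the partners, and a lower one may exist. Not drawn is a hydrogen bond at the start, from a hydrogen on nitrogen of the substrate to N7.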